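`Cl/[CH:9]=[CH:4]/[CH:3]=[CH:1]/COC/[CH:6]=[CH:2]/Cl`

A chlorine atom sits on C9 and a second one on C2. C1 and C6 each carry a methylene group, and these two groups are linked through the ether oxygen. C4 and C3 stand between C9 and C1 and bear hydrogen alone. The reaction as drawn is `Cl/[CH:9]=[CH:4]/[CH:3]=[CH:1]/COC/[CH:6]=[CH:2]/Cl>>Cl[C@H:9]1[CH:4]=[CH:3][C@H:1]2COC[C@H:6]2[C@@H:2]1Cl`. As drawn, from left to right, this step is an intramolecular Diels-Alder reaction. Two bonds form, C9-C2 and C1-C6. C4-C3 rises to a double bond, while C9-C4, C3-C1 and C2-C6 each drop to a single bond. The drawn product holds a six-membered carbon ring fused to a five-membered ring that contains the ether oxygen.

From the structures one would expect a single stage through one transition state, with no intermediate and no plateau. The forecaster reasoned that the tether would hold C1 and C6 close, so C1-C6 should change before C9-C2. The chlorine on C2 should slow bond formation at that end. The transition state would then stand central, midway between reactant and product. The forecaster judged that chlorine would strongly activate neither reacting unit, and it reasoned that the barrier should exceed that of a well-activated case. Some contact between the two chlorines should add to that cost.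

Here the level is B3LYP-D3(BJ)/def2-SVP in the gas phase, energies are told in electronic energy and a barrier is measured from the minimum at the reactant end of the path, save where something else is named. Bond orders are Wiberg bond orders in the IAO basis. The blind forecast that the path would run in one stage holds: the path runs in one stage. Where does the transition state lie? 45% of the stretch of the path in which the bonds change lies before the transition state. Along C9-C2 and C1-C6, the point at 51% of the stretch of the path in which the bonds change has an electronic energy at B3LYP-D3(BJ)/def2-SVP in the gas phase of 20.4 kcal/mol above the minimum at the reactant end of the path, with 2.22 Å for C9-C2 (bond order 0.44), 2.12 Å for C1-C6 (0.47). How far have the forming bonds changed at the transition state? The blind forecast that the transition state would be central does not hold: at the transition state the two forming bonds stand, on average, at 35% of their change in bond order; under 40% counts as early and over 60% as late, so it is early; the per cent of the stretch measures something else, the place on the way. Do the two bonds change together or one after the other? C1-C6 has made half of its change by 52% of the stretch of the path in which the bonds change, and C9-C2 has made half of its change by 55% of that stretch. The blind forecast that C1-C6 would change before C9-C2 along the path stays open: the calculation does not settle it.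

How high is the climb? The calculation finds a barrier of 25.8 kcal/mol in electronic energy above the minimum at the reactant end of the path at ωB97M-V/def2-TZVP//B3LYP-D3(BJ)/def2-SVP in the gas phase. The path itself has a barrier of 21.2 kcal/mol in electronic energy above the minimum at the reactant end of the path at B3LYP-D3(BJ)/def2-SVP in the gas phase. The blind forecast of 24.0 kcal/mol for the barrier in electronic energy above the minimum at the reactant end of the path at B3LYP-D3(BJ)/def2-SVP in the gas phase lies 2.8 kcal/mol over the calculated value.

Next, on C9-C2 and C1-C6, the point at 97% of the stretch of the path in which the bonds change has an electronic energy at B3LYP-D3(BJ)/def2-SVP in the gas phase of 20.8 kcal/mol below the minimum at the reactant end of the path, with 1.70 Å for C9-C2 (bond order 0.92), 1.66 Å for C1-C6 (0.92). At 97% of that stretch the path is not yet at its end: the energy there lies 18.7 kcal/mol above the minimum at the product end of the path. The calculation gives a -39.5 kcal/mol reaction energy in electronic energy between the minima at the two ends of the path at B3LYP-D3(BJ)/def2-SVP in the gas phase.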